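`[Pd+:6]<-1<-2([c:5]3cnc(NC(NS(=O)(c4cc(C)c(CCCOC)s4)=O)=O)s3)(<-[CH:2](=[CH2:1]2)C(OC)=O)<-[P:4](c2ccccc2[P:3]1(C)C)(C)C`

A: The organic partner is a thiazole, bonded to Pd6 through C5. The ring carbon between its nitrogen and sulfur carries a sulfonylurea chain, and that chain ends in a thiophene with methyl and methoxypropyl groups. Here is the step. `[Pd+:6]<-1<-2([c:5]3cnc(NC(NS(=O)(c4cc(C)c(CCCOC)s4)=O)=O)s3)(<-[CH:2](=[CH2:1]2)C(OC)=O)<-[P:4](c2ccccc2[P:3]1(C)C)(C)C>>[Pd+:6]1<-2<-3(<-[cH]4nc(NC(NS(c5sc(c(c5)C)CCCOC)(=O)=O)=O)s[c:5]24[CH2:1][C@@H:2]1C(OC)=O)<-[P:4](C)(c1c(cccc1)[P:3]3(C)C)C`

B: What else sits on the metal?

A: Methyl acrylate, held through C1 and C2, with the ester on C2. At the start Pd6 carries bis(dimethylphosphino)benzene. The whole is a cation with one charge, taken without a counterion.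

B: The geometries and energies were taken from the neural network potential OrbMol v2. Which kind of step is drawn here?

A: What happens here is an insertion of an alkene into a bond between cationic palladium and an aryl carbon. In the drawing C5-C1 forms while Pd6-C1 breaks and Pd6-C5 loosens.

B: How do the ligands lie around the metal?

A: On Pd6, C5 lies opposite P4 at the start and C2 opposite P3 at the end, and no rearranged form was computed. At the start the alkene already lies in the plane of the other ligands, and the cost of turning it from an upright form is not counted.

B: The forecaster had the drawing, the kind of step, the method and a note on the starting form, but no number. The forecaster reasoned that most of the barrier lay in the migration itself, with the start spared any costly rotation. It took the chelating diphosphine as rigid and strongly donating, with the phosphorus opposite C5 weakening the hold of palladium on that carbon and the other phosphorus weakening the hold on the alkene, which helped the migration. The cationic charge, it thought, made the metal electrophilic and kept the acrylate reasonably well in place, though the ester cut its donation. It saw the electron-rich C5 as a good migrating group, its ring electrons leaning towards C1, the electrophilic end, while the metal stayed on C2, alpha to the ester, and from this it settled on a modest barrier. The forecaster judged the trade of the alkene π bond and the metal-aryl bond for a carbon-carbon bond and a metal-alkyl bond clearly downhill, with side-on contact from the thiazole partly repairing the vacant site. At the saddle point it pictured the forming bond well advanced and the metal keeping contact with the migrating carbon.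

A: What happens to the forming bond?

B: C5-C1 is 2.69 Å in the starting form, 2.07 Å at the top of the barrier and 1.51 Å in the final form. The guess for C5-C1 at the saddle point, 2.02 Å, was 0.05 Å too short.

A: And the bond from the metal to the thiazole?

B: In the starting form Pd6-C5 is 2.05 Å, at the top of the barrier 2.09 Å. For Pd6-C5 at the transition state the guess stood at 2.10 Å, 0.01 Å too long.

A: What becomes of the old alkene?

B: Pd6-C1 is 2.33 Å in the starting form, 2.39 Å at the top of the barrier and 2.71 Å in the final form. In the starting form C2-C1 is 1.36 Å, at the top of the barrier 1.41 Å, in the final form 1.52 Å. Pd6-C2 is 2.18 Å at the top of the barrier and 2.10 Å in the final form.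

A: Where does the thiazole end up?

B: At the end the ring that moved is held side-on by Pd6, through C5 and a neighbouring carbon, drawn as two arrows.

A: And the phosphorus atoms?

B: In the starting form Pd6-P4 is 2.33 Å, at the top of the barrier 2.29 Å, in the final form 2.24 Å. Pd6-P3 runs from 2.25 Å in the starting form to 2.27 Å at the top of the barrier and to 2.34 Å in the final form.

A: OrbMol v2 was fitted to ωB97M-V/def2-TZVPD, and a small network taught at that level on like steps corrected its electronic energies. Now the energies.

B: Barriers are counted from the starting form, as gas-phase electronic energy. The starting form faces a 7.0 kcal/mol barrier. The barrier is that of a single initial conformer. The forecast of 13.0 kcal/mol for the barrier was 6.0 kcal/mol too high.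

A: And the overall energy?

B: The second minimum sits 21.5 kcal/mol below the first. The final form faces a return barrier of 28.5 kcal/mol. On end minus start the forecaster said -14.0 kcal/mol, which is 7.5 kcal/mol too high.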